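`[cH:3]1[cH:5][n:1][n:9][cH:7][n:10]1.CS[CH:6]=[CH2:11]>>CS[C@@H:6]1[C@@H:7]2[N:9]=[N:1][C@@H:5]([CH:3]=[N:10]2)[CH2:11]1`

`[cH:3]1[cH:5][n:1][n:9][cH:7][n:10]1.[CH2:11]=[CH2:6]>>[CH:3]1=[N:10][C@@H:7]2[N:9]=[N:1][C@H:5]1[CH2:11][CH2:6]2`

Read from left to right, both reactions drawn here are of one class: each is a Diels-Alder reaction of an azine with an alkene or allene.

Both reactions start from the same six-membered ring of three carbons and three nitrogens, and each adds an alkene across it. The ring runs through C3, C5, N1, N9, C7 and N10, with N1 and N9 as neighbours and N10 between C3 and C7. C5 and C7 stand opposite each other in the ring and are the two ring carbons that react; the alkene supplies C11 and C6. Two bonds form, C5-C11 and C7-C6, and no bond breaks. C11-C6 drops to a single bond, as do C5-N1, N9-C7, C3-C5 and C7-N10, while N1-N9 and C3-N10 each rise to a double bond. Each product is bicyclic, with C5 and C7 as bridgeheads joined by three bridges of two atoms each: N1-N9, C3-N10 and C11-C6. The one group that is changed sits on C6, an atom of the new C7-C6 bond. In the methylthio member the sulfur of a methylthio group is bonded directly to C6, and that group stays on C6 in the product; in the hydrogen member the alkene is ethene, a hydrogen stands in that position, and C6 ends as a methylene carbon.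

Both members' barriers are counted from the separated molecules; the geometries come from B3LYP-D3(BJ)/def2-SVP for both kinds of energy, the harmonic frequencies from the same level; gaps of 1.0 kcal/mol or less are left uncalled; the barriers are given at B3LYP-D3(BJ)/def2-SVP, in the gas phase, all of them; the free energies are for 298.15 K, each molecule taken as an ideal gas at 1 atm; from two separated molecules a barrier in free energy also counts the free motion that is lost when the two move as one at the saddle point, which the electronic energy leaves out.

The methylthio member's barrier stands at 17.7 kcal/mol and the hydrogen member's at 14.9 kcal/mol in electronic energy; the hydrogen member's is the lower by 2.8 kcal/mol.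

In free energy one finds a barrier of 32.2 kcal/mol for the methylthio member and of 28.8 kcal/mol for the hydrogen member, a gap of 3.4 kcal/mol with the hydrogen member as the lower.

The methylthio member's barrier moves by +14.5 kcal/mol from electronic energy to free energy, the hydrogen member's by +13.9 kcal/mol: the gap (the hydrogen member's barrier less the methylthio member's) goes from -2.8 kcal/mol to -3.4 kcal/mol and so moves by 0.6 kcal/mol.

With 319 pairs of 277 reactions of this class counted, a gap moves by 0.6 kcal/mol in the median where a barrier moves by 15.9 kcal/mol (sizes alone), and by 1.1 kcal/mol or less in eight pairs of ten; the order that is called in electronic energy, in 193 pairs, stands in free energy in 157, is turned round in none and is too close to call in 36; this pair is among those counted.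

Should a further pair of this class come up, carry the gap over from electronic energy to free energy unchanged and allow 1.1 kcal/mol, which covers eight cases of ten; a single barrier is another matter: its median move, 15.9 kcal/mol, is at least twice the gap's, 0.6 kcal/mol; these numbers are on the change of the kind of energy alone, not on how true the harmonic treatment is.

This pair's gap moves by 0.6 kcal/mol, within the allowance of 1.1 kcal/mol; the order of the two holds, with the hydrogen member the lower in electronic energy as in free energy.

How often such an estimate holds was counted on some computed cases of the class; for further cases it may hold less often.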